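Let us start at the board with what is drawn. The diazo ester `C=C[C:4](=[N+:1]=[N-:7])C(=O)OC` carries a vinyl group and an ester group on C4, the carbon joined to N1, and N7 stands at the end of the diazo unit. The methoxy alkyne `C[C:2]#[C:3]OC` has a methyl group on C2 and a methoxy group on C3. The trifluoromethyl alkyne `C[C:2]#[C:3]C(F)(F)F` has the same methyl group on C2 and a trifluoromethyl group on C3. We write the methoxy member as `C=C[C:4](C(=O)OC)=[N+:1]=[N-:7].CO[C:3]#[C:2]C>>C=C[C@@:4]1(C(=O)OC)[N:1]=[N:7][C:2](C)=[C:3]1OC` and the trifluoromethyl member as `C=C[C:4](C(=O)OC)=[N+:1]=[N-:7].C[C:2]#[C:3]C(F)(F)F>>C=C[C@@:4]1(C(=O)OC)[N:1]=[N:7][C:2](C)=[C:3]1C(F)(F)F`. Two bonds form, C4-C3 and N7-C2, and a ring of five atoms closes. So the one change sits on C3, an atom that gains a bond.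

The forecaster reasoned that C4 would act as the nucleophilic end of the dipole and N7 as the electrophilic end. It expected the methoxy oxygen to push density toward C2 and leave C3 electron-poor. The forecaster thought both new bonds would be matched in the methoxy member. It expected the trifluoromethyl group to drain density from C2 and to set the drawn bonding against the polarization of that alkyne. It also expected only weak orbital pairing between an electron-poor alkyne and an electron-poor dipole. The forecaster concluded that the methoxy member would have the lower barrier, and it guessed a definite figure for the gap.

Unless something else is named, an energy here is an electronic energy at ωB97M-V/def2-TZVP on geometries from B3LYP-D3(BJ)/def2-SVP in the gas phase and a barrier is counted from the separated molecules. The blind forecast that the methoxy member would have the lower barrier does not hold: the barrier in electronic energy above the separated molecules at ωB97M-V/def2-TZVP//B3LYP-D3(BJ)/def2-SVP in the gas phase for the trifluoromethyl member, 18.4 kcal/mol, is lower than that for the methoxy member, 20.4 kcal/mol. On the size of the difference, the blind forecast of 4.0 kcal/mol for the gap by which the methoxy member would lie below the other, both barriers taken in electronic energy above the separated molecules at ωB97M-V/def2-TZVP//B3LYP-D3(BJ)/def2-SVP in the gas phase, came out 6.0 kcal/mol too large. Set side by side, the barrier in electronic energy above the separated molecules at ωB97M-V/def2-TZVP//B3LYP-D3(BJ)/def2-SVP in the gas phase of the methoxy member lies 2.0 kcal/mol above that of the trifluoromethyl member.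

Now to the two transition states. Bond orders are Wiberg bond orders in the IAO basis, at B3LYP-D3(BJ)/def2-SVP. In the methoxy member the reacting atoms form a ring of five atoms, s-trans at the carbonyl group on C4, and in the trifluoromethyl member they form a ring of five atoms, s-trans at that carbonyl group as well. The changed group stands on C3, and the bonds to ask about are C4-C3, then N7-C2. Across the pair, the two members are about the same in the mean share of their change in bond order that the two forming bonds have made, the share of its change in bond order that C4-C3 has made, the share of its change in bond order that N7-C2 has made and the synchronicity, all at the transition state. Within one member, at the transition state of the trifluoromethyl member, N7-C2 and C4-C3 are about equally far along. On the position along the path, the transition state is early in both members.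

Where the step ends, the reaction energy in electronic energy between the separate, relaxed molecules of the two sides at ωB97M-V/def2-TZVP//B3LYP-D3(BJ)/def2-SVP in the gas phase for the methoxy member, -50.2 kcal/mol, is lower than that for the trifluoromethyl member, -45.6 kcal/mol. A second pair of barriers goes on the board: the barrier in electronic energy above the separated molecules at B3LYP-D3(BJ)/def2-SVP in the gas phase for the methoxy member, 16.7 kcal/mol, is higher than that for the trifluoromethyl member, 13.4 kcal/mol.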